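Drawn as `C=[C:8]=[C:4](C)[C:7](=[O:2])[O:9]N>>C=[C:8]([O:9]N)[C:4](C)=[C:7]=[O:2]`, the step starts from a molecule with a methyl group on C4 and a carbonyl carbon, C7, next to it. The class of this step gathers steps that start from one molecule, drawn from two public data sets and recomputed at one level, in each of which, as here, a carbon-oxygen bond forms, a carbon-oxygen bond breaks, a carbon-carbon single bond becomes a double bond and a carbon-carbon double bond becomes a single bond. Of a structure only the changing bonds, and which of them have an atom in common, decide on membership; 10 non-hydrogen atoms is the largest member's size. The reactant is an allene: a terminal methylene group is double-bonded to C8, and C8 is double-bonded to C4. Beyond the methyl group and C8, C4 has a single bond to C7. C7 carries the carbonyl oxygen O2 and a second oxygen, O9. An amino group sits on O9, and the nitrogen is attached to the rest of the molecule through O9 alone. C8 has no hydrogen and no substituent other than its two carbon neighbours. The four atoms C8, C4, C7 and O9 therefore form an open chain in the reactant, and O9 and C8 are not bonded to each other. In the step, O9 exchanges its carbon partner: the new bond O9-C8 forms and C7-O9 breaks. C4-C8 drops to a single bond, and C7-C4 rises to a double bond. At the saddle point C8, C4, C7 and O9 form a ring of four atoms, and O2 lies outside that ring. The product is a ketene, in which C7 is double-bonded to both C4 and O2, C4 keeps its methyl group, and C8 now bears the oxygen of the aminooxy group beside its methylene group. In this class one molecule passes through the saddle point; its barriers here are measured from the minimum at the reactant end of the path, at B3LYP-D3(BJ)/def2-SVP, on that level's own geometries and harmonic frequencies, the gas ideal at 1 atm, 298.15 K. A free energy of activation holds more than the electronic barrier: the changes in zero-point energy and thermal enthalpy, and the entropy change times minus the temperature. In electronic energy the barrier is 42.4 kcal/mol, in free energy 41.6 kcal/mol: this step's correction comes to -0.8 kcal/mol. 284 steps of the class are counted: their median correction is -2.2 kcal/mol, and four of five run from -3.3 kcal/mol to -0.7 kcal/mol; this step's correction lies inside that range. With 2.2 kcal/mol taken off, the electronic barrier met the barrier in free energy within 1.5 kcal/mol in at least four of five counted steps; the same serves for a further step of the class. Checked on this step itself: 40.2 kcal/mol from the rule, 41.6 kcal/mol from the calculation, a distance of 1.4 kcal/mol, inside the margin.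

How often such an estimate holds was counted on some computed cases of the class; for further cases it may hold less often.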